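What can be read off before any energy is named? One partner is `C/[N+:3]([CH2-:8])=[CH:4]\C#N`: a methyl group on N3, a cyano group on C4 and a bare methylene end at C8. The other is an alkyne, `CC(C)(C)[C:6]#[CH:5]` in one member and `FC(F)(F)[C:6]#[CH:5]` in the other. C5 is its terminal carbon, and C6 carries the group that is changed, tert-butyl or trifluoromethyl. Two bonds form, C4-C6 and C8-C5. The drawn product, `C[N:3]1[CH2:8][CH:5]=[C:6](C(C)(C)C)[C@H:4]1C#N`, has a five-membered ring. The changed group therefore sits directly on an atom that gains a bond, and the partner of C6 in that bond is C4, the carbon with the cyano group.

What should such a change do? The forecaster reasoned that the trifluoromethyl group would pull the alkyne's empty orbital down and make the triple bond a far better acceptor. It reasoned that C5 would become the electrophilic end, ready for the nucleophilic terminus C8. The forecaster expected the tert-butyl group to leave that orbital high. It expected the tert-butyl group to force a looser transition state as C6 approached the substituted C4. The forecaster concluded that the trifluoromethyl member would have the lower barrier and guessed a size for the gap.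

Energies come next, and their terms need fixing: barriers are counted from the separated molecules; unless something else is named they are given in electronic energy, in the gas phase, at ωB97M-V/def2-TZVP//B3LYP-D3(BJ)/def2-SVP. The blind forecast that the trifluoromethyl member would have the lower barrier holds: the barrier in electronic energy above the separated molecules at ωB97M-V/def2-TZVP//B3LYP-D3(BJ)/def2-SVP in the gas phase for the tert-butyl member, 2.8 kcal/mol, is higher than that for the trifluoromethyl member, -1.7 kcal/mol. On the size of the gap, the blind forecast of 6.0 kcal/mol for the gap by which the trifluoromethyl member would lie below the other, both barriers taken in electronic energy above the separated molecules at ωB97M-V/def2-TZVP//B3LYP-D3(BJ)/def2-SVP in the gas phase, came out 1.5 kcal/mol too large, which counts as a hit. In the calculation, the barrier in electronic energy above the separated molecules at ωB97M-V/def2-TZVP//B3LYP-D3(BJ)/def2-SVP in the gas phase of the tert-butyl member lies 4.5 kcal/mol above that of the trifluoromethyl member. Does the order hang on the method? The barrier in electronic energy above the separated molecules at B3LYP-D3(BJ)/def2-SVP in the gas phase for the tert-butyl member, 0.2 kcal/mol, is higher than that for the trifluoromethyl member, -4.2 kcal/mol.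

A barrier alone leaves the transition states unseen. What has to be known there is how far each bond has moved and what charge sits where. For that, by bond order is meant the Wiberg bond order in the IAO basis, by charge the IAO charge, at B3LYP-D3(BJ)/def2-SVP. The transition state is early in both members.

C4-C6 is the new bond at the carbon that carries the changed group. How far has it come, and what sits on C4? The two members are about the same in the share of its change in bond order that C4-C6 has made and the charge on C4, all at the transition state. Then the other new bond: how far has C8-C5 come? The share of its change in bond order that C8-C5 has made at the transition state of the trifluoromethyl member, 17%, is smaller than that at the transition state of the tert-butyl member, 25%. By these bond orders, the forecast of a looser transition state for the tert-butyl member does not hold. How do the two new bonds stand against each other in the trifluoromethyl member? C8-C5 and C4-C6 are about equally far along at the transition state of the trifluoromethyl member.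

Where does the step end? The reaction energy in electronic energy between the separate, relaxed molecules of the two sides at ωB97M-V/def2-TZVP//B3LYP-D3(BJ)/def2-SVP in the gas phase for the trifluoromethyl member, -83.4 kcal/mol, is lower than that for the tert-butyl member, -77.1 kcal/mol.

What remains is charge. At C6, which carries the changed group, the charge on C6 at the transition state of the tert-butyl member, -0.05 e, is more positive than that at the transition state of the trifluoromethyl member, -0.12 e. At the methylene end, the charge on C8 at the transition state of the trifluoromethyl member, -0.25 e, is more negative than that at the transition state of the tert-butyl member, -0.22 e. The terminal carbon of the alkyne is the last atom to check. The charge on C5 at the transition state of the trifluoromethyl member, -0.19 e, is more positive than that at the transition state of the tert-butyl member, -0.27 e. Does the charge on C5 at the transition state go along with the barrier?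

In this pair the lower barrier in electronic energy above the separated molecules at ωB97M-V/def2-TZVP//B3LYP-D3(BJ)/def2-SVP in the gas phase goes with the less negative charge on C5 at the transition state.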